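`CC(C)(C)[C@@H:8]1[CH:3]=[CH:1][CH2:6][S@:9](=O)[O:5]1>>CC(C)(C)/[CH:8]=[CH:3]\[CH:1]=[CH2:6].O=[S:9]=[O:5]`

`O=[N+]([O-])c1cccc([C@H:8]2[CH:3]=[CH:1][CH2:6][S@@:9](=O)[O:5]2)c1>>O=[N+]([O-])c1cccc(/[CH:8]=[CH:3]\[CH:1]=[CH2:6])c1.O=[S:9]=[O:5]`

As drawn, from left to right, either reaction is a retro-hetero-Diels-Alder loss of sulfur dioxide from a sultine to a diene.

What stays the same in both reactions is the six-membered ring of the sultine. Going round it, C8 is bonded to C3, C3 is double-bonded to C1, C1 is bonded to the methylene carbon C6, C6 to the sulfur S9, S9 to the ring oxygen O5, and O5 back to C8. S9 also carries an oxygen outside the ring. In the tert-butyl member and in the 3-nitrophenyl member alike, two bonds of the ring break: C6-S9 and C8-O5. C3-C8 rises to a double bond, C6-C1 rises to a double bond, C1-C3 drops to a single bond, and O5-S9 rises to a double bond. The four carbons C8, C3, C1 and C6 make up the diene, with a methylene end at C6. S9 and its two oxygens make up sulfur dioxide, the second product.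

The one group that is changed stands on C8, which also carries one hydrogen and is an end of the breaking C8-O5 bond. The tert-butyl member has a tert-butyl group there, joined through its quaternary carbon. The 3-nitrophenyl member has a benzene ring there, joined through one ring carbon, with the nitro group meta to that link. In the product the group remains on C8, at the end of the diene opposite the methylene.

The barriers are given at B3LYP-D3(BJ)/def2-SVP, in the gas phase, all of them; each structure is optimised at B3LYP-D3(BJ)/def2-SVP, and the harmonic frequencies are computed on it at the same level; gaps of 1.0 kcal/mol or less are left uncalled; either member's barrier starts from the reactant at its lowest located minimum; to get the zero-point-corrected energy, the harmonic vibrations' zero-point energy is added to the electronic energy. Each member's transition state is the exo one; the endo paths are not compared here.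

The tert-butyl member's barrier stands at 24.6 kcal/mol and the 3-nitrophenyl member's at 20.3 kcal/mol in electronic energy, a gap of 4.3 kcal/mol with the 3-nitrophenyl member as the lower.

The barriers in the zero-point-corrected energy are 23.1 kcal/mol for the tert-butyl member and 18.6 kcal/mol for the 3-nitrophenyl member, a gap of 4.5 kcal/mol with the 3-nitrophenyl member as the lower.

From electronic energy to the zero-point-corrected energy the tert-butyl member's barrier moves by -1.5 kcal/mol and the 3-nitrophenyl member's by -1.7 kcal/mol; with its sign, as the 3-nitrophenyl member's barrier less the tert-butyl member's, the gap reads -4.3 kcal/mol and then -4.5 kcal/mol: a move of 0.2 kcal/mol.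

With 289 pairs of 249 reactions of this class counted, the median size of a barrier's move is 1.7 kcal/mol, that of a gap's move 0.1 kcal/mol; 0.2 kcal/mol or less is the move of eight gaps in ten; counted over the 148 pairs whose gap is called in electronic energy: the same order in the zero-point-corrected energy in 146, the other order in none, too close to call in 2; this pair is among those counted.

With a further pair of the class in view, carry the gap over from electronic energy to the zero-point-corrected energy unchanged and allow 0.2 kcal/mol, which covers eight cases of ten; a single barrier is another matter: its median move, 1.7 kcal/mol, is at least twice the gap's, 0.1 kcal/mol; how true the harmonic treatment is lies outside these numbers.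

Here the gap moves by 0.2 kcal/mol, which is within the allowance of 0.2 kcal/mol; the pair's order holds: the 3-nitrophenyl member has the lower barrier in electronic energy and in the zero-point-corrected energy.

How often such an estimate holds was counted on some computed cases of the class; for further cases it may hold less often.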